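`Clc1ccc(-c2cccc[c:7]2[N+:2]#[C-:4])cc1`

A: Start at C7, a carbon of a six-membered ring of carbons. C7 carries the isocyano group through its nitrogen, N2, and N2 is triply bonded to the terminal carbon, C4. As drawn, N2 bears a formal positive charge and C4 a formal negative charge.

B: What sits next to C7?

A: One ring neighbour of C7 carries a hydrogen. The other carries a second six-membered ring, joined by a single bond, and that ring holds a chlorine para to the join.

B: So the chlorine is bonded to none of the atoms in question?

A: Correct: it stands on the second ring, and the isocyano group stands on the other one.

B: Now the change itself.

A: The reaction as drawn is `Clc1ccc(-c2cccc[c:7]2[N+:2]#[C-:4])cc1>>Clc1ccc(-c2cccc[c:7]2[C:4]#[N:2])cc1`.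

B: Read it atom by atom. What does C7 hold on each side?

A: On the left C7 is bonded to two ring carbons and to N2. On the right it is bonded to the same two ring carbons and to C4. So C7-N2 breaks and C7-C4 forms, and both changes take place at C7.

B: And the link between N2 and C4?

A: N2 and C4 stay bonded to each other, and a triple bond joins them on both sides. On the right C4 stands on the ring and N2 is the terminal atom of a cyano group, with no formal charge on either.

B: So the two atoms swap their places at the ring, and the product is the nitrile `N#Cc1ccccc1-c1ccc(Cl)cc1`.

A: Yes. The two six-membered rings, the chlorine and the join between the rings are drawn alike on both sides.

B: Then the whole step plays out at three atoms: C7, N2 and C4. How high is the saddle point between the two structures?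

A: Each number in a solvent rests on single points at the gas-phase geometries, in electronic energy at B3LYP-D3(BJ)/def2-SVP, and is set against the gas phase; the barrier is counted from the minimum at the reactant end of the path; up to 0.5 kcal/mol counts as about the same. For this rearrangement the calculation finds a barrier of 42.1 kcal/mol in the gas phase.

B: In acetonitrile the conductor-like model raises the barrier by 0.6 kcal/mol and SMD leaves it unchanged to the tenth of a kcal/mol: the second counts as about the same as in the gas phase.

A: In toluene the conductor-like model raises the barrier by 0.4 kcal/mol and SMD leaves it unchanged to the tenth of a kcal/mol: both count as about the same as in the gas phase.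

B: In the conductor-like model the barrier comes out about the same in acetonitrile and in toluene: 0.2 kcal/mol apart.

A: By charge is meant the IAO charge.

B: The labelled atoms are C7, the ring carbon, N2, the nitrogen of the isocyano group, and C4, its terminal carbon; C7-N2 breaks and C7-C4 forms at them.

A: At the transition state the labelled atoms bear about as much charge, signs aside, as at the reactant end of the path. Take 100 steps computed alike whose labelled atoms bear about as much charge, signs aside, at the transition state: acetonitrile in the conductor-like model lowers the barrier in 54 of them, leaves it about the same in 33 and raises it in 13; this step is among the 13 with the higher barrier; in SMD acetonitrile leaves this step's barrier about the same.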